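`C[SiH:3](C)[O:1]/[CH:7]=[CH:6]\[C:9](c1ccc(F)cc1)=[O:2]`

The bond to make is O2-Si3 and the bond to break is O1-Si3, and both stand in the reaction as drawn: `C[SiH:3](C)[O:1]/[CH:7]=[CH:6]\[C:9](c1ccc(F)cc1)=[O:2]>>C[SiH:3](C)[O:2]/[C:9](c1ccc(F)cc1)=[CH:6]\[CH:7]=[O:1]`. The step drawn here, read from left to right, is a 1,5-shift of a silyl group between the two oxygens of a silyl enol ether of a 1,3-dicarbonyl compound.

In the reactant, the silicon Si3 is held by O1 alone among the oxygens. Si3 also bears two methyl groups and one hydrogen, and all three stay on it in the drawn change. O1 is joined to C7, a carbon that carries one hydrogen and stands in a double bond to C6. C6 also carries one hydrogen and links on to C9. C9 is a ketone carbon: it has its double bond to O2 and bears a para-fluorophenyl ring, a benzene ring with fluorine opposite the point of attachment. As drawn, O1 and C9 lie on the same side of the C6-C7 double bond. The two oxygens are thus joined by a chain of three carbons, C7, C6 and C9, with the silyl group on O1 at one end and the bare carbonyl oxygen O2 at the other. Neither the methyl groups nor the aryl ring appears among the bonds that change.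

Moving the silyl group shifts the bonding along the chain: O2-C9 drops to a single bond, C9-C6 rises to a double bond, C6-C7 drops to a single bond and C7-O1 rises to a double bond. What is new in the product, `C[SiH:3](C)[O:2]/[C:9](=[CH:6]\[CH:7]=[O:1])c1ccc(F)cc1`, is an aldehyde at C7, with O1 as its oxygen, and a silyl enol ether oxygen, O2, on C9, which keeps the aryl ring. As drawn, O2 and C7 lie on the same side of the new C9-C6 double bond.

Electronic energies in the gas phase, barriers from the reactant at its lowest located minimum; both levels on geometries from B3LYP-D3(BJ)/def2-SVP. 8.8 kcal/mol at M06-2X/def2-TZVP, 7.5 kcal/mol at ωB97M-V/def2-TZVP: this step's barrier moves by -1.3 kcal/mol between the two. That move has a median of -1.3 kcal/mol in its class (100 steps computed alike) and runs from -1.8 kcal/mol to -0.6 kcal/mol in eight of ten: this step lies inside that span. Add the class's median to a barrier at M06-2X/def2-TZVP: in eight of ten or more of these steps the sum lay within 0.7 kcal/mol of the barrier at ωB97M-V/def2-TZVP; on a next step of the class allow for as much. On this step itself 8.8 kcal/mol with the median added gives 7.5 kcal/mol, 0.0 kcal/mol from the 7.5 kcal/mol at ωB97M-V/def2-TZVP: within that allowance; with nothing added the two barriers lie 1.3 kcal/mol apart; this step is itself among the 100 steps counted.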